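Drawn, for later me: `Clc1ccccc1[C:10]1=[CH:9][C:3](=[O:1])[C:2](=[O:8])[O:4]1>>Clc1ccccc1[C:10]([CH:9]=[C:3]=[O:1])=[O:4].[C-:2]#[O+:8]`. The step drawn here, read from left to right, is a loss of carbon monoxide from a furan-2,3-dione to an alpha-oxoketene.

The reacting atoms all sit in a five-membered ring of four carbons and O4. C2 and C3 are neighbouring carbonyl carbons: C2 carries O8 and is bonded to the ring oxygen O4, while C3 carries O1 and is bonded to C9. C9 bears one hydrogen and is double-bonded to C10. C10 holds O4 and a phenyl ring with chlorine on the carbon next to the point of attachment. Two bonds break, O4-C2 and C2-C3, and these are the two ring bonds at C2. C2 leaves with O8 as carbon monoxide, drawn with a triple bond, a formal minus charge on C2 and a formal plus charge on O8. In the open chain, O4-C10 rises to a double bond, which makes C10 a ketone carbon bearing the aryl group. C9-C10 drops to a single bond. C3-C9 rises to a double bond, and C3 ends up double-bonded to both C9 and O1 as the ketene carbon.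

Every barrier here is an electronic energy at B3LYP-D3(BJ)/def2-SVP; as its zero a barrier has the reactant at its lowest located minimum; nothing was optimised in a solvent model: the gas-phase geometries are kept, and the energy in such a model is computed on them as they are. From the gas phase to a conductor-like polarizable continuum model of acetonitrile this step's barrier goes from 29.3 kcal/mol to 32.4 kcal/mol, a shift of +3.1 kcal/mol with the change of medium. Taking the 368 counted steps of the class together, eight of ten shifts lie from +1.8 kcal/mol to +3.7 kcal/mol, around a median of +3.1 kcal/mol; this step is one of the counted; it lies within that span. For a further step that belongs to this class, to get the barrier in the conductor-like model of acetonitrile, add 3.1 kcal/mol to the one in the gas phase; the margin on that is 1.3 kcal/mol, the farthest that the span runs from its median; the margin tells how well the one medium's barrier can stand in for the other's, nothing on the continuum model's accuracy. For the step at hand, 29.3 kcal/mol plus 3.1 kcal/mol gives 32.4 kcal/mol, the very value computed in the conductor-like model of acetonitrile, to the tenth; the barrier in the gas phase, left as it is, lies 3.1 kcal/mol from the value computed in the conductor-like model of acetonitrile.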